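On the reactant `C[Si:6](C)(C)[C@H:1]1[CH:5]=[CH:3][C:7](Cl)=[CH:4]1`, the five-membered carbon ring has one carbon with no double bond, C1, and that carbon carries a trimethylsilyl group and a hydrogen. Its neighbour C5 carries a hydrogen and is one end of a double bond to C3. The chlorine stands on C7, two ring bonds away from both C1 and C5, and C7 has its double bond to C4. In the product `C[Si:6](C)(C)[C@@H:5]1[CH:1]=[CH:4][C:7](Cl)=[CH:3]1` the silicon sits on C5. As drawn, that product is the same molecule with the opposite handedness at the ring carbon bearing silicon.

The bookkeeping can be done by hand. Si6-C5 forms and Si6-C1 breaks. C1-C4 rises to a double bond, and so does C3-C7. C5-C3 drops to a single bond, and so does C7-C4.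

As someone who makes such compounds, I have two plain questions. How high is the barrier for this silicon move? And how much does that number differ from one level of theory to another? The saddle point and the minima on both sides were optimised at B3LYP-D3(BJ)/def2-SVP, and every other level here is a single point on those geometries. The level is B3LYP-D3(BJ)/def2-SVP in the gas phase and the energies are given in electronic energy, unless something else is named; a barrier is counted from the reactant at its lowest located minimum.

Take the differences before the barriers. Start with the dispersion term: at B3LYP-D3(BJ)/def2-SVP, in electronic energy, the D3(BJ) dispersion term moves the barrier, counted from the reactant at its lowest located minimum, by 1.0 kcal/mol, which counts as about the same. Two of the single points use a different basis set. One of them also leaves the dispersion term off: in electronic energy in the gas phase, the change from B3LYP-D3(BJ)/def2-SVP to B3LYP/6-31G(d)//B3LYP-D3(BJ)/def2-SVP raises the barrier, counted from the reactant at its lowest located minimum, by 1.1 kcal/mol. The other keeps it: in electronic energy in the gas phase, the change from B3LYP-D3(BJ)/def2-SVP to B3LYP-D3(BJ)/def2-TZVP//B3LYP-D3(BJ)/def2-SVP moves the barrier, counted from the reactant at its lowest located minimum, by 0.4 kcal/mol, which counts as about the same.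

Now the barriers themselves, level by level in the same order. Carrying silicon from C1 to C5 meets a barrier of 15.0 kcal/mol in electronic energy above the reactant at its lowest located minimum at B3LYP-D3(BJ)/def2-SVP in the gas phase. Next comes a barrier of 15.9 kcal/mol in electronic energy above the reactant at its lowest located minimum at B3LYP/def2-SVP//B3LYP-D3(BJ)/def2-SVP in the gas phase. The third entry is a barrier of 16.0 kcal/mol in electronic energy above the reactant at its lowest located minimum at B3LYP/6-31G(d)//B3LYP-D3(BJ)/def2-SVP in the gas phase. The last entry is a barrier of 15.4 kcal/mol in electronic energy above the reactant at its lowest located minimum at B3LYP-D3(BJ)/def2-TZVP//B3LYP-D3(BJ)/def2-SVP in the gas phase.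

The two sides of the step remain to compare, again in the same order. The level of the geometries has a reaction energy in electronic energy between the separate, relaxed molecules of the two sides at B3LYP-D3(BJ)/def2-SVP in the gas phase that comes to 0.0 kcal/mol. The first single point has a reaction energy in electronic energy between the separate, relaxed molecules of the two sides at B3LYP/def2-SVP//B3LYP-D3(BJ)/def2-SVP in the gas phase that comes to 0.0 kcal/mol. The second has a reaction energy in electronic energy between the separate, relaxed molecules of the two sides at B3LYP/6-31G(d)//B3LYP-D3(BJ)/def2-SVP in the gas phase that comes to 0.0 kcal/mol. The third has a reaction energy in electronic energy between the separate, relaxed molecules of the two sides at B3LYP-D3(BJ)/def2-TZVP//B3LYP-D3(BJ)/def2-SVP in the gas phase that comes to 0.0 kcal/mol.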